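`COC(=O)[N-:8][N+:2](C)=[CH2:3].Br[C:5]#[CH:9]`

Two bonds have to be made: C3-C5 forms and N8-C9 forms. I see none that breaks outright. I start from `COC(=O)[N-:8][N+:2](C)=[CH2:3]` and `Br[C:5]#[CH:9]`.

I place the atoms. C3 is the methylene end, drawn with a double bond to N2. N2 carries the positive formal charge and a methyl group. N8 carries the negative formal charge and the methyl carbamate carbonyl. So the three atoms C3, N2 and N8 are one reacting unit. The alkyne supplies C5, which bears the bromine, and C9, which bears the hydrogen.

Now I join them. C3 goes to the brominated carbon. N8 goes to the carbon with the hydrogen. C3-N2 drops to a single bond. C5-C9 goes from a triple bond as drawn to a double bond as drawn. The formal charges on N2 and N8 vanish. I get `COC(=O)[N:8]1[N:2](C)[CH2:3][C:5](Br)=[CH:9]1`. I count its ring: N8, N2, C3, C5, C9. Five members.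

That is the step as drawn. What is open is its energy. How high is the barrier? And how does that number depend on the level that evaluates it?

I fix the bookkeeping before any number: barriers are counted from the separated molecules; unless something else is named they are given in electronic energy, in the gas phase, at B3LYP-D3(BJ)/def2-SVP. The saddle point and the minima on both sides were optimised at that level, and every other level is a single point on those structures.

I begin with the geometry's own level. The calculation finds a barrier in electronic energy above the separated molecules at B3LYP-D3(BJ)/def2-SVP in the gas phase that comes to 1.0 kcal/mol. The same level has a reaction energy of -73.4 kcal/mol in electronic energy between the separate, relaxed molecules of the two sides at B3LYP-D3(BJ)/def2-SVP in the gas phase.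

Next comes a single point. What does it make of the same saddle point? I read a barrier in electronic energy above the separated molecules at B3LYP/6-31G(d)//B3LYP-D3(BJ)/def2-SVP in the gas phase that comes to 7.4 kcal/mol. As for the shift, going from B3LYP-D3(BJ)/def2-SVP to B3LYP/6-31G(d)//B3LYP-D3(BJ)/def2-SVP, in electronic energy in the gas phase, raises the barrier, counted from the separated molecules, by 6.3 kcal/mol. For the two sides it has a reaction energy of -67.8 kcal/mol in electronic energy between the separate, relaxed molecules of the two sides at B3LYP/6-31G(d)//B3LYP-D3(BJ)/def2-SVP in the gas phase.

Then the remaining level. Here the result is a barrier in electronic energy above the separated molecules at M06-2X/6-31G(d)//B3LYP-D3(BJ)/def2-SVP in the gas phase that comes to 3.5 kcal/mol. Beside it stands a reaction energy of -76.3 kcal/mol in electronic energy between the separate, relaxed molecules of the two sides at M06-2X/6-31G(d)//B3LYP-D3(BJ)/def2-SVP in the gas phase. Against the geometry's own level, going from B3LYP-D3(BJ)/def2-SVP to M06-2X/6-31G(d)//B3LYP-D3(BJ)/def2-SVP, in electronic energy in the gas phase, raises the barrier, counted from the separated molecules, by 2.5 kcal/mol. Outside that comparison, ωB97M-V/def2-TZVP, which benchmarks usually find more accurate, gives this step a barrier of 5.9 kcal/mol and a reaction energy of -71.9 kcal/mol on the same geometries.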